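The bonds to make and break stand in `[C@H]1(C(=O)C=CCO1)n1cc(C)[c:7](nc1=O)[O-:3].[CH2:9]([Br:1])C=C>>O1[C@H](n2c(n[c:7](c(c2)C)[O:3][CH2:9]C=C)=O)C(C=CC1)=O.[Br-:1]`: O3-C9 forms and C9-Br1 breaks. In the substrate O3 is the negatively charged oxygen on the ring carbon C7. In the allyl bromide C9 is the methylene carbon that carries Br1, next to the carbon-carbon double bond. In the product O3 holds the allyl group and bromide stands alone as an anion. The drawing shows a substitution of halide by an aryloxide.

One saddle point lies between these two sides, and several figures can be quoted for its barrier. How high is it? Which kind of energy is being quoted? And where does the count begin?

The source of both geometries and energies is the neural network potential OrbMol v2. Here barriers start from the isolated molecules, in gas-phase electronic energy, unless said otherwise. On those terms the step has a barrier that comes to 2.7 kcal/mol in electronic energy above the isolated molecules. The path began from a single starting conformer.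

Next comes the kind of energy. The treatment of low modes after Grimme gives each vibration an entropy between that of a harmonic oscillator and that of a free rotor, the softer the vibration the closer to the rotor, while zero-point energy and enthalpy stay harmonic. The barrier counted from the isolated molecules climbs by 13.7 kcal/mol as free energy (low modes after Grimme, at 298 K and 1 atm) takes the place of electronic energy. The step now shows a barrier that comes to 16.4 kcal/mol in free energy above the separated molecules.

Last comes the zero of the count. The substrate and the allyl bromide can also be taken as one pair. What does the barrier look like from there? In electronic energy the step then shows a barrier that comes to 16.3 kcal/mol in electronic energy above the complex of the two partners. From the partners' complex the electronic barrier is 13.6 kcal/mol higher than from the separated molecules. Its free-energy counterpart is a barrier that comes to 16.8 kcal/mol in free energy above the complex of the two partners. The potential imitates ωB97M-V with def2-TZVPD.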